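The bonds to be made and broken are read from the drawn reaction, `O=[C:9]=[CH:8]Br.C[C:7]1=[CH:3]C1>>C[C@:7]12C[C@H:3]1[C@@H:8](Br)[C:9]2=O`. The step drawn here, read from left to right, is a [2+2] cycloaddition of a ketene with an alkene to a cyclobutanone. Two bonds form, C8-C3 and C9-C7. No atom pair parts as drawn, yet two bonds are lost as double bonds: C8-C9 drops to a single bond, and C7-C3 drops to a single bond. On the left stand two molecules. One is the ketene `O=[C:9]=[CH:8]Br`, in which C8 carries bromine and one hydrogen and C9 carries the oxygen. The other is `C[C:7]1=[CH:3]C1`, a ring of three carbon atoms with one double bond. That double bond joins C7, which bears a methyl group, to C3, which bears one hydrogen. On the right stands one molecule, `C[C@:7]12C[C@H:3]1[C@@H:8](Br)[C:9]2=O`, in which a four-membered ketone ring is fused to a three-membered ring. The two rings share C7-C3. The ketene contributes C8 and C9 to the new ring, and the cyclopropene contributes C7 and C3. The product as drawn has a defined configuration at C7, C3 and C8. The class is one in which two molecules become one; the level is B3LYP-D3(BJ)/def2-SVP in the gas phase, for geometries and harmonic frequencies too; the two reaction energies told here are taken between the separate, relaxed molecules of the two sides, as the product side's energy less the reactant side's. This step's reaction energy: -59.4 kcal/mol in electronic energy, -54.7 kcal/mol with zero-point energy; the correction is +4.7 kcal/mol. The correction is a change in zero-point energy, the energy that every vibration keeps even at absolute zero: where two molecules join, part of their translation and rotation turns into new vibrations, which add to the product side's zero-point energy. Across all classes, over 22,029 computed steps in which two molecules become one (none larger than 28 non-hydrogen atoms), the median of the corrections is +4.5 kcal/mol and four in five fall between +3.4 kcal/mol and +5.6 kcal/mol; without a class to go by, the estimate is the electronic reaction energy plus 4.5 kcal/mol, give or take 1.1 kcal/mol. That count is mostly of cycloadditions, though, and a whole class of any kind can lie outside its margin. Set apart as this class, 85 counted steps show a median correction of +4.1 kcal/mol, with +3.5 kcal/mol to +5.0 kcal/mol for four in five; the step told here stands inside that range. To estimate the reaction energy with zero-point energy of a further step of this class, add 4.1 kcal/mol to its electronic reaction energy and allow 0.9 kcal/mol, that range's farthest reach from its median; the two margins come from how far the corrections scatter; the error of the level itself is in neither. For this step the coarser estimate is -54.9 kcal/mol, the computed value -54.7 kcal/mol: 0.2 kcal/mol away, inside the coarser rule's margin of 1.1 kcal/mol. With the class's median instead, -59.4 kcal/mol plus 4.1 kcal/mol makes -55.3 kcal/mol, 0.6 kcal/mol away from the computed -54.7 kcal/mol, inside the class's margin of 0.9 kcal/mol; on this step the rule by the count of molecules is the closer of the two.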